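Let me read the drawings before anything else. The trimethylsiloxy member is `C[Si](C)(C)O/[CH:1]=[CH:6]/[CH2:9][B:2]1OCCO1`. The 4-bromophenyl member is `Brc1ccc(/[CH:1]=[CH:6]/[CH2:9][B:2]2OCCO2)cc1`. Both carry the same five-membered boron ring, with two oxygens in it. Boron sits on the methylene end, C9. C9 is joined to C6, and C6 is double-bonded to C1. Boron moves to the other end of this chain: B2-C1 forms and B2-C9 breaks. C6-C1 drops to a single bond and C9-C6 rises to a double bond. I fix the one change now. It sits on C1, an atom that gains a bond. In the trimethylsiloxy member, an oxygen is joined directly to C1. In the 4-bromophenyl member, a ring carbon is joined there.

What should that group do? The forecaster pictured boron bridging both allyl ends, with partial negative charge on the allyl carbons. It reasoned that a group able to carry charge at C1 would help. The forecaster thought the aryl ring would spread that charge at the benzylic carbon. The forecaster argued that the oxygen lone pair would push density onto C1 and resist further charge there. It reasoned too that the same lone pair would stabilize the reactant alkene. The forecaster expected the 4-bromophenyl member to have the lower barrier, and it guessed at the size of the gap as well.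

Energies are given in electronic energy at ωB97M-V/def2-TZVP//B3LYP-D3(BJ)/def2-SVP in the gas phase, unless something else is named, and a barrier is counted from the reactant at its lowest located minimum. On the direction of the effect, the blind forecast that the 4-bromophenyl member would have the lower barrier holds: the barrier in electronic energy above the reactant at its lowest located minimum at ωB97M-V/def2-TZVP//B3LYP-D3(BJ)/def2-SVP in the gas phase for the trimethylsiloxy member, 44.4 kcal/mol, is higher than that for the 4-bromophenyl member, 40.5 kcal/mol. The blind forecast of 3.0 kcal/mol for the gap by which the 4-bromophenyl member would lie below the other, both barriers taken in electronic energy above the reactant at its lowest located minimum at ωB97M-V/def2-TZVP//B3LYP-D3(BJ)/def2-SVP in the gas phase, came out 0.9 kcal/mol too small, which counts as a hit. I hold on to the plain difference. In the calculation, the barrier in electronic energy above the reactant at its lowest located minimum at ωB97M-V/def2-TZVP//B3LYP-D3(BJ)/def2-SVP in the gas phase of the trimethylsiloxy member lies 3.9 kcal/mol above that of the 4-bromophenyl member.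

Now the transition states, one bond at a time. The group stands on C1. The forming bond, B2-C1, comes next. The optimised structures have B2-C1 at 1.80 Å at the transition state of the trimethylsiloxy member, and B2-C1 at 1.83 Å at the transition state of the 4-bromophenyl member.

Then the breaking bond, B2-C9, at the methylene end. Within the trimethylsiloxy member, B2-C9 at the transition state of the trimethylsiloxy member, 1.89 Å, is longer than B2-C1, 1.80 Å. For the 4-bromophenyl member I note that B2-C1 at the transition state of the 4-bromophenyl member, 1.83 Å, is shorter than B2-C9, 1.92 Å.

By bond order is meant the Wiberg bond order in the IAO basis, at B3LYP-D3(BJ)/def2-SVP. Set side by side, the two members are about the same in the B2-C9 distance, the share of its change in bond order that B2-C1 has made and the share of its change in bond order that B2-C9 has made, all at the transition state. Where does each structure stand on the path? The transition state is central in both members.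

Last comes the end of the step. Boron now sits on C1 and C9 is a terminal methylene: `C=C[C@@H](O[Si](C)(C)C)B1OCCO1` and `C=C[C@H](B1OCCO1)c1ccc(Br)cc1`. The reaction energy in electronic energy between the separate, relaxed molecules of the two sides at ωB97M-V/def2-TZVP//B3LYP-D3(BJ)/def2-SVP in the gas phase for the 4-bromophenyl member, 4.5 kcal/mol, is lower than that for the trimethylsiloxy member, 7.6 kcal/mol.

One pair of barriers remains: the barrier in electronic energy above the reactant at its lowest located minimum at B3LYP-D3(BJ)/def2-SVP in the gas phase for the trimethylsiloxy member, 44.6 kcal/mol, is higher than that for the 4-bromophenyl member, 42.0 kcal/mol.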